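Let us put the two partners on the board, `[N-:4]=[N+:8]=[O:2]` and `c1cc(C[C:9]#[CH:1])co1`. In nitrous oxide N8 stands in the middle, with N4 at one end and O2 at the other, and neither end carries a substituent. In the alkyne the two reacting atoms are C1 and C9. C1 carries only its hydrogen. C9 carries a methylene group, and that group links the triple bond to a furan ring, so the methylene carbon stands between C9 and the ring.

Now the fork. The ends of the three-atom partner can meet the two alkyne carbons in two ways. We write one way as `[N-:4]=[N+:8]=[O:2].c1cc(C[C:9]#[CH:1])co1>>c1cc(C[c:9]2[n:4][n:8][o:2][cH:1]2)co1`. N4-C9 and O2-C1 form, the substituted carbon ends up bonded to nitrogen, and we call this the substituted carbon at nitrogen path. We write the other way as `[N-:4]=[N+:8]=[O:2].c1cc(C[C:9]#[CH:1])co1>>c1cc(C[c:9]2[o:2][n:8][n:4][cH:1]2)co1`. Here O2-C9 and N4-C1 form, the substituted carbon ends up bonded to oxygen, and this is the substituted carbon at oxygen path. Each path forms two new bonds, and the reacting atoms close a ring of five atoms in each. In both product rings N8 stays between N4 and O2.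

What should the structures alone lead us to? The forecaster reasoned that the barrier would be governed by the filled orbital on the nitrogen end of the dipole meeting the empty orbital of the alkyne. It reasoned that this empty orbital would have its larger lobe on C1. The forecaster thought that N4 bonding to C1 would leave the electron deficiency on C9 next to the methylene group, and that the methylene group could stabilise it. It thought that the small oxygen would then close onto C9 with ease. N4 bonding to C9 should give the poorer orbital match, and that approach should also put the partial positive charge on C1 with no alkyl group there to help. The forecaster expected that the substituted carbon at oxygen path would have the lower barrier.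

Here the level is ωB97M-V/def2-TZVP//B3LYP-D3(BJ)/def2-SVP in the gas phase, energies are told in electronic energy and a barrier is measured from the separated molecules, save where something else is named. On the barriers themselves, the blind forecast that the substituted carbon at oxygen path would have the lower barrier does not hold: the barrier in electronic energy above the separated molecules at ωB97M-V/def2-TZVP//B3LYP-D3(BJ)/def2-SVP in the gas phase on the substituted carbon at nitrogen path, 28.1 kcal/mol, and that on the substituted carbon at oxygen path, 27.7 kcal/mol, are about the same.

How wide is the gap between the two saddle points? The barrier in electronic energy above the separated molecules at ωB97M-V/def2-TZVP//B3LYP-D3(BJ)/def2-SVP in the gas phase of the substituted carbon at oxygen path and that of the substituted carbon at nitrogen path lie 0.4 kcal/mol apart, which counts as about the same. As to a winner, the substituted carbon at oxygen path and the substituted carbon at nitrogen path lie too close to name a winner.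

Both barriers are on the board now, and we can look inside the two saddle points. First the terms: by bond order is meant the Wiberg bond order in the IAO basis, by charge the IAO charge, at B3LYP-D3(BJ)/def2-SVP. We start from what the paths share. The two paths are about the same in the mean share of their change in bond order that the two forming bonds have made and the charge on N4, all at the transition state. Their place along the reaction is shared too: the transition state is early in both paths.

Now to what differs. How synchronous are the two forming bonds at each saddle point? The synchronicity at the transition state of the substituted carbon at nitrogen path, 0.91, is larger than that at the transition state of the substituted carbon at oxygen path, 0.83. Which atoms carry the charge? The three atoms to read are O2, C1 and C9, with O2 joined to a different alkyne carbon in each path. On the substituted carbon at nitrogen path we read a charge of -0.27 e on O2 at the transition state of the substituted carbon at nitrogen path, a charge of -0.17 e on C1 and a charge of -0.01 e on C9. On these net charges, the forecast that this path would put the partial positive charge on C1 does not hold. The substituted carbon at oxygen path shows a charge of -0.29 e on O2 at the transition state of the substituted carbon at oxygen path, a charge of -0.21 e on C1 and a charge of 0.03 e on C9.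

Now the products. The two molecules, `c1cc(C[c:9]2[cH:1][o:2][n:8][n:4]2)co1` and `c1cc(C[c:9]2[cH:1][n:4][n:8][o:2]2)co1`, hold the same atoms in their five-membered rings, with O2 on C1 in one and O2 on C9 in the other. The reaction energy in electronic energy between the separate, relaxed molecules of the two sides at ωB97M-V/def2-TZVP//B3LYP-D3(BJ)/def2-SVP in the gas phase on the substituted carbon at oxygen path, -47.8 kcal/mol, is lower than that on the substituted carbon at nitrogen path, -46.6 kcal/mol.

Finally we add a second pair of barriers to the board. The barrier in electronic energy above the separated molecules at B3LYP-D3(BJ)/def2-SVP in the gas phase on the substituted carbon at nitrogen path, 22.8 kcal/mol, and that on the substituted carbon at oxygen path, 22.1 kcal/mol, are about the same.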